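`CO[B:5](OC)[CH2:3][CH:1]=[CH2:9].FC(F)[CH:4]=[O:7]`

What bonds does this step make and lose, and between which labelled atoms? Two methoxy groups and the methylene carbon C3 sit on boron B5 of the allylboronate ester `CO[B:5](OC)[CH2:3][CH:1]=[CH2:9]`, with C3 bonded to C1 and a terminal double bond between C1 and C9. The partner `FC(F)[CH:4]=[O:7]` is difluoroacetaldehyde: its carbonyl carbon C4 bears a difluoromethyl group and a hydrogen, and its carbonyl oxygen is O7. The right side holds one molecule, `CO[B:5](OC)[O:7][C@@H:4](C(F)F)[CH2:9][CH:1]=[CH2:3]`, a borate ester with three oxygens on B5.

As drawn, from left to right, this step is an allylboration of an aldehyde.

Two bonds form, C9-C4 and B5-O7, and one breaks, C3-B5. C9-C1 drops to a single bond and C1-C3 rises to a double bond. The carbon bonded to C4 in the product is C9, the terminal alkene carbon of the reactant, and it is a methylene there, while C3, the carbon that held boron, is the methylene end of the product's double bond. O7-C4 drops to a single bond, and O7 links B5 to C4 in the product. C4 is a stereocentre in the product, with one configuration drawn, and the difluoromethyl group sits on it.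

The two reaction energies told here are taken between the separate, relaxed molecules of the two sides, as the product side's energy less the reactant side's; the geometries, the harmonic frequencies and the energies all come from one level, B3LYP-D3(BJ)/def2-SVP in the gas phase; the class is one in which two molecules become one. This step's reaction energy is -54.3 kcal/mol in electronic energy and -50.5 kcal/mol with zero-point energy: a correction of +3.8 kcal/mol. Zero-point energy is what vibrations hold even at absolute zero; two molecules end as one, so free motion has turned into further vibrations, and the product side holds more zero-point energy. Over 22,029 computed steps of every class in which two molecules become one (up to 28 non-hydrogen atoms), the corrections have their median at +4.5 kcal/mol; +3.4 kcal/mol to +5.6 kcal/mol holds four in five; for a similar step of a class not counted here: add 4.5 kcal/mol to its electronic reaction energy; margin 1.1 kcal/mol. That margin comes from the classes counted, most of them cycloadditions, and holds less often outside them. In this class by itself 98 steps are counted: a median correction of +4.0 kcal/mol, with four in five from +3.3 kcal/mol to +4.6 kcal/mol; this step's own correction lies inside that range. To estimate the reaction energy with zero-point energy of a further step of this class, add 4.0 kcal/mol to its electronic reaction energy and allow 0.7 kcal/mol, that range's farthest reach from its median; it is the correction's spread that the margin measures: how accurate the reaction energy is at this level is another matter. On this step, by the count of molecules alone, -54.3 kcal/mol plus 4.5 kcal/mol gives -49.8 kcal/mol, 0.7 kcal/mol from the computed -50.5 kcal/mol: inside the count's margin of 1.1 kcal/mol. By the class's rule the estimate is -54.3 kcal/mol plus 4.0 kcal/mol, or -50.3 kcal/mol: a gap of 0.2 kcal/mol to the computed -50.5 kcal/mol, inside that rule's margin of 0.7 kcal/mol; the nearer estimate is the class's.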